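The forecaster thought first of how energetic a nitrile sulfide should be. The step in view is `c1ccc([C:3]#[N+:1][S-:2])cc1.c1ccc(C[C:9]#[CH:4])nc1>>c1ccc(-[c:3]2[n:1][s:2][cH:4][c:9]2Cc2ccccn2)cc1`.

The step drawn here, read from left to right, is a 1,3-dipolar cycloaddition of a nitrile sulfide to an alkyne.

Partner A is `[S-:2][N+:1]#[C:3]c1ccccc1`, which bears N1, S2 and C3, and partner B is `[CH:4]#[C:9]Cc1ccccn1`, which bears C4 and C9. Two new bonds are drawn, C3-C9 and S2-C4. The product carries a five-membered ring with one nitrogen atom and one sulfur atom in it. The phenyl group stays on C3 and the pyridylmethyl group stays on C9. C3 and C9 become neighbours, so these two groups end up side by side on the ring.

How high should the barrier be? The forecaster reasoned that so energetic a dipole should add to an alkyne with some ease. It argued that the pairing of C3 with C9 should bring the phenyl group close to the pyridylmethyl group. It expected that contact to raise the barrier above the cost of the other orientation. The pyridylmethyl group was thought to be close to a plain alkyl substituent. The forecaster judged that the electronic bias should be mild. It concluded with one figure for the climb from the complex of the two partners.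

Where should the two forming bonds stand at the transition state? The forecaster pictured C3-C9 as the tighter of the two contacts because two small atoms should overlap well. It also expected a nucleophilic alkyne carbon to meet an electrophilic nitrile carbon in this bond. It argued that a large, soft, diffuse sulfur atom should start to bond at a longer distance. The forecaster judged that S2-C4 should stay beyond its final length at that point.

What should the transition state look like overall? The forecaster reasoned that closing the ring should release a great deal of energy. It expected this to push the transition state toward the reactant side. It inferred the same from the long forming bonds. It concluded that the transition state should be early.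

Now to the calculation. Unless the sentence names something else, read every energy as enthalpy at ωB97M-V/def2-TZVP on geometries from B3LYP-D3(BJ)/def2-SVP in the gas phase and every barrier as measured from the complex of the two partners.

How high is the climb? Starting from the separated molecules, the lower level of theory yields a barrier of 5.2 kcal/mol at B3LYP-D3(BJ)/def2-SVP in the gas phase, in electronic energy, above the separated molecules. The figure that answers the question comes next, a barrier of 18.2 kcal/mol at ωB97M-V/def2-TZVP//B3LYP-D3(BJ)/def2-SVP in the gas phase, in enthalpy, above the complex of the two partners. The blind forecast of 20.0 kcal/mol for the barrier in enthalpy above the complex of the two partners at ωB97M-V/def2-TZVP//B3LYP-D3(BJ)/def2-SVP in the gas phase was 1.8 kcal/mol too high, which counts as a hit.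

What does the whole step release? For the two ends, the computed value is a -74.0 kcal/mol reaction energy at ωB97M-V/def2-TZVP//B3LYP-D3(BJ)/def2-SVP in the gas phase, in enthalpy, between the minima at the two ends of the path.

What does it cost to bring the partners into the shape of the saddle point? The electronic distortion energy of partner B at B3LYP-D3(BJ)/def2-SVP in the gas phase, 10.2 kcal/mol, is smaller than that of partner A, 15.1 kcal/mol. Set against that cost stands an electronic interaction energy of -20.2 kcal/mol between the two distorted partners at the transition state at B3LYP-D3(BJ)/def2-SVP in the gas phase.

Which pair of frontier orbitals stands closer? The gap from the HOMO of partner A to the LUMO of partner B at B3LYP-D3(BJ)/def2-SVP, 4.8 eV, is smaller than the gap from the HOMO of partner B to the LUMO of partner A at B3LYP-D3(BJ)/def2-SVP, 5.1 eV.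

Then the geometry, one new bond at a time. The optimised structure has a C3-C9 distance of 2.34 Å at the transition state, against a C3-C9 distance of 1.45 Å at the product end of the path. The blind forecast of 2.25 Å for C3-C9 at the transition state was 0.09 Å too short, which counts as a hit.

The second new bond joins sulfur to carbon. Here the optimised structure has an S2-C4 distance of 2.62 Å, against an S2-C4 distance of 1.72 Å at the product end of the path. For this sulfur-carbon contact, the blind forecast of 2.55 Å for S2-C4 at the transition state was 0.07 Å too short, which counts as a hit.

How far has the reaction come at the saddle point? Charges are IAO charges and bond orders are Wiberg bond orders in the IAO basis, at B3LYP-D3(BJ)/def2-SVP. The new bonds appear as C3-C9 with a bond order of 0.23 at the transition state and S2-C4 with a bond order of 0.27. The old multiple bonds appear as C3-N1 with a bond order of 2.17 and C9-C4 with a bond order of 2.58. Along the path the bonds change in one stage. In terms of progress, C3-C9 has covered 19% of the way to its product bond order at the transition state, and S2-C4 has covered 22% of the way to its product bond order. On average the two forming bonds stand at 21% of their change in bond order. The blind forecast that the transition state would be early holds: the transition state is early.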